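`CS[C:2]([O:6][CH2:3][C:5](c1ccco1)=[CH2:9])=[S:7]>>CS[C:2](=[O:6])[S:7][CH2:9][C:5](c1ccco1)=[CH2:3]`

`COC[C:5](=[CH2:9])[CH2:3][O:6][C:2](SC)=[S:7]>>COC[C:5]([CH2:9][S:7][C:2](SC)=[O:6])=[CH2:3]`

The two reactions shown share their class: either one, taken from left to right as drawn, is a [3,3] rearrangement of an O-allylic thiono compound to the S-allylic thiolo compound, drawn as one step.

The 2-furyl member and the methoxymethyl member share one chain of six labelled atoms, S7, C2, O6, C3, C5 and C9, closed on the right-hand side by a bond between its two ends. On the left-hand side of each reaction, S7 is the thiono sulfur on C2, O6 links C2 to C3, and C9 is the terminal methylene carbon of the alkene at C5. On the right-hand side, O6 is the carbonyl oxygen on C2, S7 links C2 to C9, and C3 is the terminal methylene carbon of the alkene at C5. The right-hand side has the new S7-C9 bond, and the O6-C3 bond is lost. C2-O6 rises to a double bond and S7-C2 drops to a single bond. C3-C5 rises to a double bond and C5-C9 drops to a single bond. The one group that is changed is the substituent on C5: a 2-furyl group in the 2-furyl member, a methoxymethyl group in the methoxymethyl member. On both sides of each reaction this group stands directly on C5, an atom whose bonds change, and next to C3 and C9; O6 and S7 lie further off.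

Only the kind of energy changes; level and medium stay B3LYP-D3(BJ)/def2-SVP and the gas phase; one definition serves both members: right-hand side less left-hand side, taken between the reactant and the product, each at its lowest located minimum; the structures of reactants and products were optimised once, at B3LYP-D3(BJ)/def2-SVP, and their harmonic frequencies come from that level too; a difference of 1.0 kcal/mol or less is too close to call; above that, the lower reaction energy is the more negative or less positive one; a molecule's zero-point-corrected energy takes in, beside the electronic energy, the energy that its harmonic vibrations keep at absolute zero.

For the reaction energy in electronic energy the calculation returns -15.1 kcal/mol for the 2-furyl member and -12.9 kcal/mol for the methoxymethyl member; the 2-furyl member's reaction energy is the lower of the two, by 2.2 kcal/mol.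

In the zero-point-corrected energy the 2-furyl member shows a reaction energy of -15.9 kcal/mol, the methoxymethyl member one of -14.0 kcal/mol; the 2-furyl member's reaction energy is the lower of the two, by 1.9 kcal/mol.

Subtracting the 2-furyl member's reaction energy from the methoxymethyl member's gives the energy of a formal exchange: the methoxymethyl member's reaction forwards, the 2-furyl member's backwards.

As the kind of energy changes, the 2-furyl member's reaction energy shifts by -0.8 kcal/mol, the methoxymethyl member's by -1.1 kcal/mol; the difference between the two changes by 0.3 kcal/mol, from +2.2 kcal/mol to +1.9 kcal/mol.

For this class the count runs over 143 pairs, which draw on 121 reactions: by size, reaction energies shift by 0.9 kcal/mol in the median and differences change by 0.1 kcal/mol; eight in ten differences change by no more than 0.2 kcal/mol; for the 64 pairs that can be ranked in electronic energy, the ranking in the zero-point-corrected energy is the same in 60, reversed in none and too close to call in 4; this pair is part of that count.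

If a further pair from the class is to be judged, take the difference in the zero-point-corrected energy to be its value in electronic energy: within 0.2 kcal/mol of that value eight times out of ten; of the 64 ranked pairs the ranking survives in 60; one reaction energy alone shifts by 0.9 kcal/mol in the median, at least double the 0.1 kcal/mol of a difference; whether the harmonic treatment is right in itself, these counts do not say.

Held against that rule, this pair's difference changes by 0.3 kcal/mol, outside the rule's 0.2 kcal/mol; in electronic energy as in the zero-point-corrected energy, the lower reaction energy belongs to the 2-furyl member.

How often such an estimate holds was counted on some computed cases of the class; for further cases it may hold less often.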